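What did the forecaster have to work with? It had the drawn structures, the list of bonds that change, the level and the medium. It had no number from any calculation.

What do the structures show? The reactant is `N[C:9](=O)[C@@H:4](N)[CH2:7][OH:1]`. The products are `N[CH:4]=[CH2:7]` and `N[C:9](=O)[OH:1]`. The hydroxyl oxygen O1 sits on the methylene carbon C7 in the reactant and on the amide carbon C9 in the product. C9-O1 forms, C4-C9 breaks and C7-O1 breaks. In the drawn product C4-C7 rises to a double bond. The reacting atoms C9, C4, C7 and O1 make a ring of four atoms, and every hydrogen keeps its partner.

How did the forecaster think about the height of the barrier? The forecaster reasoned that a four-membered arrangement with no hydrogen moving would be costly. It thought that two single bonds would have to stretch at once with only a weak new bond to pay for them. The forecaster held that the substituents would help somewhat. In the forecaster's view O1 could approach the carbonyl carbon in the manner of an addition, and the amino group on C4 would support the loosening of the carbon-carbon bond. The forecaster weighed that cost against that help and guessed a barrier.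

What did it think about the geometry? The forecaster expected the breaking carbon-carbon bond to be stretched beyond a normal single bond. It expected the new carbon-oxygen bond to be long still, as an addition-like approach would suggest. The forecaster concluded that a transition state with both breaking bonds extended and the new bond partly made would be central.

What does the saddle point look like? The calculation gives lengths of 1.63 Å for C9-O1 and 1.95 Å for C4-C9 and 1.89 Å for C7-O1 at the transition state.

How far have the bonds changed there? For this question, bond orders are Wiberg bond orders in the IAO basis and charges are IAO charges, at B3LYP-D3(BJ)/def2-SVP on the data set's geometries. The calculation gives a bond order of 0.61 for C9-O1 at the transition state and a bond order of 1.28 for C4-C7. For the two breaking bonds, the bond order of C4-C9 at the transition state, 0.46, and that of C7-O1, 0.44, are about the same. As shares of the whole change, C9-O1 stands at 59% of its change in bond order at the transition state, C4-C9 stands at 50% of its change in bond order, and C7-O1 stands at 56% of its change in bond order. For the two bonds of the oxygen, at the transition state, C9-O1 and C7-O1 are about equally far along. Over all three, the three forming and breaking bonds have made 55% of their change in bond order on average at the transition state.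

Where does the charge sit in the ring? The calculation finds C9 with a charge of 0.52 e and O1 with a charge of -0.51 e. The two carbons of the coming double bond appear as C4 with a charge of -0.14 e and C7 with a charge of -0.07 e.

How high is the saddle point? A word on the convention comes before the energies: what follows is electronic energy at B3LYP-D3/TZVP in the gas phase wherever nothing else is named, with each barrier counted from the reactant as the data set optimised it on its own. The energies are the RGD1 data set's own, at B3LYP-D3/TZVP; the set assigned the saddle point to this reaction with a trained classifier and reports no path followed from it at a DFT level; bond orders and charges are ours, at B3LYP-D3(BJ)/def2-SVP on the data set's geometries. The calculation gives a barrier of 74.6 kcal/mol in electronic energy at B3LYP-D3/TZVP in the gas phase (above the reactant as the data set optimised it on its own). For the two sides it gives a reaction energy of 14.8 kcal/mol in electronic energy at B3LYP-D3/TZVP in the gas phase (between the molecules of the two sides, each as the data set optimised it on its own). The back reaction has a 59.8 kcal/mol reverse barrier in electronic energy at B3LYP-D3/TZVP in the gas phase (above the separate products, each as the data set optimised it on its own).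

What became of the guess on the energy? On the barrier, the blind forecast of 55.0 kcal/mol for the barrier in electronic energy at B3LYP-D3/TZVP in the gas phase (above the reactant as the data set optimised it on its own) came out 19.6 kcal/mol too low.

What became of the guesses on the two lengths? On the forming bond, the blind forecast of 1.90 Å for C9-O1 at the transition state came out 0.27 Å too long. On the breaking carbon-carbon bond, the forecast of 2.10 Å for C4-C9 came out 0.15 Å too long, which counts as a hit.

And the look of the transition state? Here the blind forecast that the transition state would be central holds: the saddle point is central.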